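I start with what is drawn. The reactant is `C/[CH:3]=[C:1](N)\[CH:6]=[CH:8]/N`. C3 carries a methyl group and a hydrogen. C1 carries an amino group and joins C3 to C6. C6 has only a hydrogen. C8 is the other chain end and bears the second amino group. So I have four carbons in a row, C3, C1, C6, C8, with a double bond at each end of the row as drawn.

The product is `C[CH:3]1[CH:8](N)[CH:6]=[C:1]1N`. I compare bond by bond. C8-C3 forms, and that one new bond ties the two chain ends to each other. C1-C3 drops to a single bond. C6-C8 drops to a single bond. C1-C6 rises to a double bond. One amino group stays on a doubly bonded carbon, C1. The other ends up on a saturated carbon, C8, next to the methyl-bearing C3.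

At the saddle point the reacting atoms form a ring of four atoms. The saddle point and the minima on both sides were optimised at B3LYP-D3(BJ)/def2-SVP. Every other level is a single point on those structures.

Now my questions. How high is the climb to that saddle point? What does each of the other levels make of it? What does the dispersion term do to it?

I fix the convention before any number: barriers are counted from the minimum at the reactant end of the path; unless something else is named they are given in electronic energy, in the gas phase, at B3LYP-D3(BJ)/def2-SVP.

The barriers come next, taken level by level: keeping the structures of the saddle point and of the minima on both sides as B3LYP-D3(BJ)/def2-SVP gave them, the barrier in electronic energy above the minimum at the reactant end of the path in the gas phase is 51.1 kcal/mol at B3LYP-D3(BJ)/def2-SVP, 51.2 kcal/mol at B3LYP/def2-SVP and 54.1 kcal/mol at ωB97M-V/def2-TZVP.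

Then the energy between the two ends of the path. The geometry's own level yields a reaction energy of 12.5 kcal/mol in electronic energy between the minima at the two ends of the path at B3LYP-D3(BJ)/def2-SVP in the gas phase. Leaving out the dispersion term, I find a reaction energy of 11.7 kcal/mol in electronic energy between the minima at the two ends of the path at B3LYP/def2-SVP//B3LYP-D3(BJ)/def2-SVP in the gas phase. The third level has a reaction energy of 9.2 kcal/mol in electronic energy between the minima at the two ends of the path at ωB97M-V/def2-TZVP//B3LYP-D3(BJ)/def2-SVP in the gas phase.

Now the shifts of the barrier. On the dispersion term: at B3LYP-D3(BJ)/def2-SVP, in electronic energy, the D3(BJ) dispersion term moves the barrier, counted from the minimum at the reactant end of the path, by 0.1 kcal/mol, which counts as about the same. As for the third level, in electronic energy in the gas phase, the change from B3LYP-D3(BJ)/def2-SVP to ωB97M-V/def2-TZVP//B3LYP-D3(BJ)/def2-SVP raises the barrier, counted from the minimum at the reactant end of the path, by 2.9 kcal/mol.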